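In `CC1=[CH:9][O:6][C:2](N)=[CH:8]C1>>CC1=[CH:9][CH:8]([C:2](N)=[O:6])C1`, the bonds change in a ring of four reacting atoms at the saddle point: C9, O6, C2 and C8.

The steps classed with this one are steps that start from one molecule, taken from a public data set and computed anew; they share one pattern of bonds with it: a carbon-carbon bond forms, a carbon-oxygen bond breaks, a carbon-oxygen single bond becomes a double bond and a carbon-carbon double bond becomes a single bond. Membership goes by the changing bonds and by which of them share an atom, not by what else the molecule bears; the largest member has 10 non-hydrogen atoms.

What is the reactant? It is one six-membered ring of five carbon atoms and the oxygen O6. Read from O6, the ring runs through C2, C8, a methylene carbon, a carbon bearing a methyl group and C9, which closes back on O6. One carbon-carbon double bond joins C2 to C8; the other joins C9 to the methyl-bearing carbon.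

What sits at the reacting atoms? C2 bears an amino group beside O6 and C8. C8 and C9 bear one hydrogen each, and O6 bears nothing beyond its two ring bonds to C2 and C9.

Which bonds change? C9-C8 forms, between two ring atoms that the methylene carbon and the methyl-bearing carbon link in the reactant. C9-O6 breaks. C2-O6 rises to a double bond, and C2-C8 drops to a single bond.

What is new in the product? It holds a ring of four carbon atoms. C9 now bears C8 where it bore O6. C8 bears C2 as the carbon of a primary amide group outside that ring, and C2 holds the amino group and O6 as its carbonyl oxygen.

B3LYP-D3(BJ)/def2-SVP for energies, geometries and harmonic frequencies alike, an ideal gas at 298.15 K and 1 atm; in this class one molecule passes through the saddle point, and barriers count from the minimum at the reactant end of the path. From electronic to Gibbs free energy a barrier adds three changes: zero-point energy, thermal enthalpy, and entropy times minus the temperature. This step's barrier: 76.8 kcal/mol in electronic energy, 73.4 kcal/mol in free energy; the correction is -3.4 kcal/mol. One molecule keeps its translation and nearly all its rotation: the entropy term alone comes to -0.5 kcal/mol.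

79 steps of the class are counted: their median correction is -1.8 kcal/mol, and four of five run from -3.5 kcal/mol to -0.3 kcal/mol; this step's correction lies inside that range. With only the electronic barrier of a further step in hand: take off 1.8 kcal/mol, keep 1.7 kcal/mol as margin; at least four of five counted steps lay inside. Checked on this step itself: 75.0 kcal/mol from the rule, 73.4 kcal/mol from the calculation, a distance of 1.6 kcal/mol, inside the margin.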